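A: Take `CC(=C1OC(=O)N(c2c(cc(c(c2)S[C@H]([C:3]#[CH:4])C)Cl)F)C1=O)C.[N:5](=[N+:2]=[N-:8])C1CCCCC1>>C1CCCCC1[n:5]1[cH:4][c:3]([n:8][n:2]1)[C@H](C)Sc1cc(c(F)cc1Cl)N1C(C(OC1=O)=C(C)C)=O`. The forecaster thought that both new bonds would form in one transition state, with the azide bent at N2 and the alkyne bent away from linearity.

B: What does the drawing itself tell us?

A: As drawn, the step is a cycloaddition of an azide to a terminal alkyne that gives the 1,4-triazole. C3 and C4 are the alkyne carbons of the substrate, and C4 carries the hydrogen. N5 bears the cyclohexyl ring, N2 is the central azide nitrogen and N8 is the terminal one. C4-N5 and C3-N8 are the bonds that form.

B: What did the forecaster have to go on?

A: The forecaster was given the drawings, the changing bonds, the method and what was asked, but no number.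

B: How did it reason toward the barrier?

A: The forecaster reasoned that distorting the two linear units would be the main cost. It judged that neither partner would be strongly activated. It thought that the sulfur on the secondary carbon beside the alkyne would withdraw only mildly and lower the barrier very little. It expected the cyclohexyl azide to behave as an ordinary alkyl azide.

B: Anything pulling the other way?

A: It reasoned that contact between the cyclohexyl ring and the large aryl sulfide would take a little off the barrier.

B: And the two forming bonds?

A: The forecaster expected C4-N5 to be the shorter of the two at the transition state because C4 carried only hydrogen and N5 was the more nucleophilic end of the azide. It expected C3-N8 to be the longer one because C3 carried the branched substituent with its methyl group and sulfur.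

B: Now the calculation. On what terms do its energies stand?

A: Gas-phase electronic energy is meant, measured from the separate molecules. Both energies and geometries stem from a neural network potential, OrbMol v2. The potential imitates ωB97M-V with def2-TZVPD. Geometries and energies both carry a correction from a small network taught on similar steps at the potential's target DFT level.

B: How do the two sides of the step compare?

A: This step has an energy of reaction of -77.7 kcal/mol between the isolated, relaxed molecules of both sides.

B: What is the barrier?

A: The computation yields a 15.6 kcal/mol barrier. The blind guess of 20.5 kcal/mol for the barrier lies 4.9 kcal/mol over the calculated value. One starting conformer underlies the barrier.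

B: What do the bonds look like at the transition state?

A: Bond orders (Wiberg) and charges stem from GFN2-xTB. The forming bonds show C4-N5 with a bond order of 0.26 in the transition state and C3-N8 with a bond order of 0.27. The bonds of the alkyne and the azide show C4-C3 with a bond order of 2.56, N5-N2 with a bond order of 1.49 and N2-N8 with a bond order of 2.06.

B: How long are the new bonds in the product?

A: The computed structure has C4-N5 of length 1.35 Å at the product end of the path and C3-N8 measuring 1.36 Å at the product end.

B: And at the saddle point?

A: The computed structure shows C4-N5 of length 2.15 Å in the transition structure. The guess of 2.08 Å for C4-N5 is 0.07 Å shorter than the calculated value.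

B: The other new bond?

A: The saddle point shows C3-N8 at 2.13 Å in the transition structure. The forecast of 2.27 Å for C3-N8 is 0.14 Å longer than the calculated value.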